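In `C1C[N+:2]([O-:3])=[CH:1]C1.FC(F)(F)[N:8]=[CH2:6]>>FC(F)(F)[N:8]1[C@@H:1]2CCC[N:2]2[O:3][CH2:6]1`, C1-N8 and O3-C6 are the new bonds, and C1-N2 and N8-C6 each drop to a single bond. As drawn, from left to right, this step is a 1,3-dipolar cycloaddition of a nitrone to an imine. On the left, `[O-:3][N+:2]1=[CH:1]CCC1` is a five-membered ring nitrone: N2 is a ring atom with a formal positive charge, O3 hangs on it with a formal negative charge, and C1, its double-bond partner in the ring, carries one hydrogen and a ring methylene group. The other molecule, `[CH2:6]=[N:8]C(F)(F)F`, is an open-chain imine: N8 bears the trifluoromethyl group, and C6 is a methylene end with two hydrogens. On the right stands `FC(F)(F)[N:8]1[CH2:6][O:3][N:2]2CCC[C@H:1]21`, a bicycle of two five-membered rings that share the C1-N2 bond. The new ring runs N2, O3, C6, N8, C1. In it, C6 is a methylene carbon between O3 and N8, and N8 is a nitrogen with three single bonds, to C1, C6 and the trifluoromethyl carbon. C1 now carries N2, N8, a ring methylene group and one hydrogen, and it is drawn as a stereocentre with one fixed configuration. The formal charges on N2 and O3 are gone. Reaction energies are differences between the separate, relaxed molecules of the two sides; all energies are electronic energies in the gas phase; the two levels differ in how the energy is computed, not in the structures: the geometries are those of B3LYP-D3(BJ)/def2-SVP. From B3LYP-D3(BJ)/def2-SVP to B3LYP-D3(BJ)/def2-TZVP this step's reaction energy goes from -27.8 kcal/mol to -19.8 kcal/mol; that is a shift of +8.0 kcal/mol. For this class (73 counted steps), the median shift is +7.7 kcal/mol and eight of ten fall between +6.9 kcal/mol and +9.6 kcal/mol; this step is among those counted and lies inside that span. On a further step of the class, the reaction energy at B3LYP-D3(BJ)/def2-TZVP is estimated as the one at B3LYP-D3(BJ)/def2-SVP plus 7.7 kcal/mol, with a margin of 1.9 kcal/mol (how far that span reaches from its median); it is the shift's spread that the margin measures: how near either level comes to the true value is another matter. This step by the rule: -27.8 kcal/mol plus 7.7 kcal/mol comes to -20.1 kcal/mol, where B3LYP-D3(BJ)/def2-TZVP gives -19.8 kcal/mol; the two values lie 0.3 kcal/mol apart, inside the margin. With the geometries unchanged, a better level, ωB97M-V/def2-TZVP, gives this step a reaction energy of -30.9 kcal/mol.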